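`[CH2:2]=[NH+:1][CH2-:4].CCO[C:9]#[CH:5]`

An ethoxy group sits on C9 of the triple bond, and C5 at the other end bears a hydrogen. In the other molecule, N1 bears a hydrogen and stands between two methylene ends, C2 and C4. The step as drawn is `[CH2:2]=[NH+:1][CH2-:4].CCO[C:9]#[CH:5]>>CCO[C:9]1=[CH:5][CH2:2][NH:1][CH2:4]1`. The step drawn here, read from left to right, is a 1,3-dipolar cycloaddition of an azomethine ylide to an alkyne. Here partner A is `[CH2:2]=[NH+:1][CH2-:4]`, which bears N1, C2 and C4, and partner B is `[CH:5]#[C:9]OCC`, which bears C5 and C9.

Which bonds have to change? C2-C5 and C4-C9 form, and a five-membered ring closes. C2-N1 drops to a single bond. C5-C9, drawn triple on the left, stands double in the product ring.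

What would the closure cost, and which new bond would run ahead? From these structures the forecaster reasoned that the ethoxy group would make partner B a poorer acceptor of electrons from partner A. The forecaster argued that this mismatch should raise the barrier, and that partner A should still react readily. It also thought that bending the triple bond should cost energy. The forecaster expected the oxygen lone pair to push density toward C5 and to leave the larger lobe of the empty orbital on C9. It reasoned that partner A should therefore engage C9 preferentially, and that C4-C9 should be shorter and further developed than C2-C5 at the transition state.

How far apart are the reacting carbons at the top of the path? The optimised structure has C2-C5 at 2.71 Å and C4-C9 at 2.44 Å at the transition state. For the bond to C5, the forecast of 2.35 Å for C2-C5 proved 0.36 Å too short. The forecast of 2.20 Å for C4-C9 proved 0.24 Å too short.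

Charges are IAO charges and bond orders are Wiberg bond orders in the IAO basis, at B3LYP-D3(BJ)/def2-SVP. How far has each new bond come? C2-C5 has made 14% of its change in bond order at the transition state, and C4-C9 has made 17% of its change in bond order. The blind forecast that C4-C9 would be further along than C2-C5 at the transition state does not hold: C4-C9 and C2-C5 are about equally far along at the transition state. At the same point, the bonds within the two partners stand at a C2-N1 bond order of 1.39 at the transition state, an N1-C4 bond order of 1.36 and a C5-C9 bond order of 2.57. The saddle point is early, and along the path the bonds change in one stage.

What does it cost to bend each partner into shape? Unless something else is named, an energy here is an electronic energy at ωB97M-V/def2-TZVP on geometries from B3LYP-D3(BJ)/def2-SVP in the gas phase and a barrier is counted from the complex of the two partners. The electronic distortion energy of partner B at B3LYP-D3(BJ)/def2-SVP in the gas phase, 5.8 kcal/mol, is larger than that of partner A, 3.1 kcal/mol. Once bent, the two meet with an electronic interaction energy of -9.2 kcal/mol between the two distorted partners at the transition state at B3LYP-D3(BJ)/def2-SVP in the gas phase.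

How high is the barrier? The calculation arrives at a barrier of 3.2 kcal/mol above the complex of the two partners, in electronic energy at ωB97M-V/def2-TZVP//B3LYP-D3(BJ)/def2-SVP in the gas phase. The blind forecast of 10.0 kcal/mol for the barrier in electronic energy above the complex of the two partners at ωB97M-V/def2-TZVP//B3LYP-D3(BJ)/def2-SVP in the gas phase proved 6.8 kcal/mol too high.

Where does the step end? The path closes with a reaction energy that comes to -94.2 kcal/mol between the minima at the two ends of the path, in electronic energy at ωB97M-V/def2-TZVP//B3LYP-D3(BJ)/def2-SVP in the gas phase.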